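Look at the two drawings before you touch any energy. Here is the trifluoromethoxy member: `[N-:4]=[N+:3]=[O:9].C[C:7](C)=[CH:2]OC(F)(F)F>>C[C:7]1(C)[N:4]=[N:3][O:9][C@H:2]1OC(F)(F)F`. C7 carries two methyl groups, and C2 carries one hydrogen and the trifluoromethoxy group, whose oxygen is bonded directly to C2. Here is the methoxymethyl member: `[N-:4]=[N+:3]=[O:9].COC[CH:2]=[C:7](C)C>>COC[C@@H:2]1[O:9][N:3]=[N:4][C:7]1(C)C`. C7 again carries two methyl groups, while on C2 a methylene carbon stands between that atom and the oxygen of the methoxymethyl group.

What do the two share? The partner in both is `[N-:4]=[N+:3]=[O:9]`. Two bonds form, O9-C2 and N4-C7, and C2-C7 and N3-O9 each drop to a single bond, so a ring of five atoms closes. Where, then, does the change sit? On C2, an atom that gains a bond. N4-C7 forms at its neighbour.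

That leaves you three questions. How high is the barrier in each member? How far has each new bond come at the transition state? And what charge sits on the two carbons there?

Here the level is ωB97M-V/def2-TZVP//B3LYP-D3(BJ)/def2-SVP in the gas phase, energies are told in electronic energy and a barrier is measured from the separated molecules, save where something else is named. Turning to the barrier, going from the methoxymethyl member to the trifluoromethoxy member raises the barrier in electronic energy above the separated molecules at ωB97M-V/def2-TZVP//B3LYP-D3(BJ)/def2-SVP in the gas phase by 1.6 kcal/mol, from 29.3 kcal/mol to 30.9 kcal/mol.

Now stand at each transition state. The charges are IAO charges and the bond orders are of Wiberg's kind, in the IAO basis, at B3LYP-D3(BJ)/def2-SVP. The transition state is early in both members. The group sits on C2, and O9-C2 is the bond to ask about next. How far has it come in each member, how far has N4-C7 come at the neighbouring carbon, and what charge sits on O9 and N4? The two members are about the same in the share of its change in bond order that O9-C2 has made, the share of its change in bond order that N4-C7 has made, the charge on O9 and the charge on N4, all at the transition state.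

Back to the carbons of the old double bond. What charge does C2 carry, the atom that holds the group? The charge on C2 at the transition state of the trifluoromethoxy member, 0.09 e, is more positive than that at the transition state of the methoxymethyl member, -0.09 e. And its neighbour? The charge on C7 at the transition state of the methoxymethyl member, 0.06 e, is more positive than that at the transition state of the trifluoromethoxy member, 0.03 e.

Where does the step end? With the ring closed, the reaction energy in electronic energy between the separate, relaxed molecules of the two sides at ωB97M-V/def2-TZVP//B3LYP-D3(BJ)/def2-SVP in the gas phase for the trifluoromethoxy member, -16.8 kcal/mol, is lower than that for the methoxymethyl member, -15.4 kcal/mol. A second pair of barriers stands beside the first: the barrier in electronic energy above the separated molecules at B3LYP-D3(BJ)/def2-SVP in the gas phase for the methoxymethyl member, 23.5 kcal/mol, is lower than that for the trifluoromethoxy member, 25.5 kcal/mol.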